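`COC(=O)[C:1](C)=[N+:2]=[N-:7].C[C:8](C1CC1)=[S:5]`

Five atoms form the ring in which the bonds change: C1, N2, N7, C8 and S5, as drawn in `COC(=O)[C:1](C)=[N+:2]=[N-:7].C[C:8](C1CC1)=[S:5]>>COC(=O)[C@@:1]1(C)[N:2]=[N:7][C@:8](C)(C2CC2)[S:5]1`.

The step drawn here, read from left to right, is a 1,3-dipolar cycloaddition of a diazo compound to a thiocarbonyl group.

C1 is the diazo carbon. It carries the ester group and a methyl group, and it is bonded to N2, which is bonded to the terminal N7. C8 is the thiocarbonyl carbon, carrying a methyl group and a cyclopropyl ring, and S5 is double-bonded to it. Two bonds form: C1-S5 and N7-C8. C1-N2 drops to a single bond, and S5-C8 drops to a single bond as well. The transition state is s-trans, with the oxygen of the carbonyl group on C1 on the side of its bond to C1 away from the double bond C1-N2.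

How high is the saddle point between these structures? Is that height one number, or does it depend on the kind of energy quoted and on the method behind it?

Unless something else is named, an energy here is an electronic energy at ωB97M-V/def2-TZVP on geometries from B3LYP-D3(BJ)/def2-SVP in the gas phase and a barrier is counted from the separated molecules. On that footing the step has an 8.3 kcal/mol barrier in electronic energy above the separated molecules at ωB97M-V/def2-TZVP//B3LYP-D3(BJ)/def2-SVP in the gas phase.

What do the vibrations of the molecules do to this height? Zero-point energy comes first, and the saddle point carries a 9.4 kcal/mol barrier in electronic energy with zero-point energy above the separated molecules at ωB97M-V/def2-TZVP//B3LYP-D3(BJ)/def2-SVP in the gas phase. Enthalpy is the next kind, and the step shows an 8.8 kcal/mol barrier in enthalpy above the separated molecules at ωB97M-V/def2-TZVP//B3LYP-D3(BJ)/def2-SVP in the gas phase. At B3LYP-D3(BJ)/def2-SVP in the gas phase, enthalpy in place of electronic energy moves the barrier, counted from the separated molecules, by 0.5 kcal/mol: the two values count as about the same.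

What does free energy make of the same saddle point? The step has a 23.4 kcal/mol barrier in free energy (harmonic, 1 atm) above the separated molecules at ωB97M-V/def2-TZVP//B3LYP-D3(BJ)/def2-SVP in the gas phase. At B3LYP-D3(BJ)/def2-SVP in the gas phase, free energy (harmonic, 1 atm) in place of electronic energy raises the barrier, counted from the separated molecules, by 15.1 kcal/mol.

How are the softest vibrations handled? The treatment of low modes after Grimme gives each vibration an entropy between that of a harmonic oscillator and that of a free rotor, the closer to the rotor the softer the vibration, while zero-point energy and enthalpy stay harmonic. The step then has a 23.8 kcal/mol barrier in free energy (low modes after Grimme, 1 atm) above the separated molecules at ωB97M-V/def2-TZVP//B3LYP-D3(BJ)/def2-SVP in the gas phase. At B3LYP-D3(BJ)/def2-SVP in the gas phase, free energy (low modes after Grimme, 1 atm) in place of electronic energy raises the barrier, counted from the separated molecules, by 15.5 kcal/mol.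

Which standard state is meant? The free energies so far share one standard state. The other standard state gives a 21.5 kcal/mol barrier in free energy (harmonic, 1 M) above the separated molecules at ωB97M-V/def2-TZVP//B3LYP-D3(BJ)/def2-SVP in the gas phase. With the low modes after Grimme, the same saddle point has a 21.9 kcal/mol barrier in free energy (low modes after Grimme, 1 M) above the separated molecules at ωB97M-V/def2-TZVP//B3LYP-D3(BJ)/def2-SVP in the gas phase.

What happens when the method changes and the geometries stay? Keeping the structures of the saddle point and of the minima on both sides as B3LYP-D3(BJ)/def2-SVP gave them, the barrier in electronic energy above the separated molecules in the gas phase is 4.5 kcal/mol at B3LYP-D3(BJ)/def2-SVP, 15.2 kcal/mol at B3LYP/6-31G(d), 8.6 kcal/mol at B3LYP-D3(BJ)/def2-TZVP, 7.0 kcal/mol at PBE0-D3(BJ)/def2-TZVP and 8.3 kcal/mol at ωB97M-V/def2-TZVP. Each of the other levels also has its shift from the level that made the geometries. To begin, in electronic energy in the gas phase, the change from B3LYP-D3(BJ)/def2-SVP to B3LYP/6-31G(d)//B3LYP-D3(BJ)/def2-SVP raises the barrier, counted from the separated molecules, by 10.7 kcal/mol. Next, in electronic energy in the gas phase, the change from B3LYP-D3(BJ)/def2-SVP to B3LYP-D3(BJ)/def2-TZVP//B3LYP-D3(BJ)/def2-SVP raises the barrier, counted from the separated molecules, by 4.1 kcal/mol. Finally, in electronic energy in the gas phase, the change from B3LYP-D3(BJ)/def2-SVP to PBE0-D3(BJ)/def2-TZVP//B3LYP-D3(BJ)/def2-SVP raises the barrier, counted from the separated molecules, by 2.5 kcal/mol.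

Where does the step lead? The product `COC(=O)[C@@:1]1(C)[N:2]=[N:7][C@:8](C)(C2CC2)[S:5]1` has C1 and C8 joined through S5 on one side and through N2 and N7 on the other. The step has a -11.7 kcal/mol reaction energy in electronic energy between the minima at the two ends of the path at B3LYP-D3(BJ)/def2-SVP in the gas phase. The path ends with a -20.7 kcal/mol reaction energy in electronic energy between the minima at the two ends of the path at ωB97M-V/def2-TZVP//B3LYP-D3(BJ)/def2-SVP in the gas phase.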